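`C[CH:3]([CH:1]=[O:7])[C:2](N)=O.[OH2:6]`

Start with the groups at the reacting atoms as drawn: the aldehyde carbon C1 and the amide carbon C2 both sit on C3, which also bears a methyl group and one hydrogen, and the partner is water: `C[CH:3]([CH:1]=[O:7])[C:2](N)=O.[OH2:6]>>C[CH:3]([OH:6])[CH:1]([OH:7])[C:2](N)=O`. What changes in this step is this: a carbon-carbon bond forms, a carbon-oxygen bond forms, a hydrogen-oxygen bond forms, a carbon-carbon bond breaks, a hydrogen-oxygen bond breaks and a carbon-oxygen double bond becomes a single bond; the class of this step holds steps that start from two molecules, taken from a public data set and computed anew, that share one pattern of such changes with it. For the class it counts which bonds change and which of them share an atom, nothing else in the molecules; no member has more than 10 non-hydrogen atoms.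

What are the two molecules? The first is an aldehyde with a primary amide on the neighbouring carbon: C1 bears one hydrogen and its double bond to O7, and C2 bears a carbonyl oxygen and an amino group. The second is water, with O6 bonded to H6 and to one further hydrogen. Which bond goes at the carbon skeleton? C3-C2 breaks, and C3 is left without the amide carbon. What takes that place on C3? The oxygen of water does: the C3-O6 bond forms. And where does C2 find its new partner? On the aldehyde carbon, where C1-C2 forms. What becomes of H6? O6-H6 breaks and O7-H6 forms, and C1-O7 drops to a single bond. At the saddle point the reacting atoms form a ring of six atoms: C1, O7, H6, O6, C3 and C2. The product is a diol on adjacent carbons: C3 now bears the hydroxyl group of O6, and C1 bears the hydroxyl group of O7 and the amide carbon C2.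

In this class two molecules meet at the saddle point; level, geometries and harmonic frequencies: B3LYP-D3(BJ)/def2-SVP; ideal gases, 298.15 K, 1 atm each; barriers count from the separated molecules. From electronic to Gibbs free energy a barrier adds three changes: zero-point energy, thermal enthalpy, and entropy times minus the temperature. In free energy the barrier of this step reads 58.9 kcal/mol, in electronic energy 48.2 kcal/mol: they differ by the correction, +10.7 kcal/mol. +11.3 kcal/mol is the entropy term by itself: where two molecules moved and turned freely, one unit does so at the saddle point, and the rest has become vibration. Four in five of 33 counted steps of the class show a correction from +9.7 kcal/mol to +11.7 kcal/mol, median +10.9 kcal/mol; this step's correction lies inside that range. An estimate for a further step of the class: its electronic barrier and 10.9 kcal/mol on top, give or take 1.2 kcal/mol; at least four counted steps in five bear that out. Here: 48.2 kcal/mol plus 10.9 kcal/mol makes 59.1 kcal/mol, against 58.9 kcal/mol computed: 0.2 kcal/mol apart, inside the margin. This step's electronic barrier is better taken from ωB97M-V/def2-TZVP, which on the same geometries gives 55.2 kcal/mol.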